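`CC[C:9]#[N+:5][O-:1].CN(C)/[CH:7]=[CH:6]/C=O`

Five atoms carry the change: O1, N5 and C9 of `CC[C:9]#[N+:5][O-:1]`, and C6 and C7 of `CN(C)/[CH:7]=[CH:6]/C=O`. At the saddle point these reacting atoms form a ring of five, with the aldehyde carbonyl group s-trans to the C6-C7 double bond.

Which bonds are made? C9, the carbon that bears the ethyl group, meets C6, the alkene carbon next to the aldehyde group, and C9-C6 forms. O1, the terminal oxygen with the formal negative charge, meets C7, the carbon that holds the dimethylamino group, and O1-C7 forms. No bond is broken outright.

What happens to the multiple bonds? C9-N5 is drawn triple in the reactant and double in the product. C6-C7 drops to a single bond. The result is `CC[C:9]1=[N:5][O:1][C@H:7](N(C)C)[C@H:6]1C=O`, in which the formal charges on N5 and O1 are gone.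

Where do the geometries come from? The separate molecules, the saddle point and the product were all optimised at B3LYP-D3(BJ)/def2-SVP, and every other level is a single point on those structures.

How are the energies counted? Throughout, energies are given in electronic energy at B3LYP-D3(BJ)/def2-SVP in the gas phase, unless something else is named, and a barrier is counted from the separated molecules.

How high is the climb at the level of the geometries, and what does the step give back? The calculation finds a barrier in electronic energy above the separated molecules at B3LYP-D3(BJ)/def2-SVP in the gas phase that comes to 4.8 kcal/mol. Across the step it has a reaction energy of -30.1 kcal/mol in electronic energy between the separate, relaxed molecules of the two sides at B3LYP-D3(BJ)/def2-SVP in the gas phase.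

What does the second level say of the same saddle point? Here the single points yield a barrier in electronic energy above the separated molecules at ωB97M-V/def2-TZVP//B3LYP-D3(BJ)/def2-SVP in the gas phase that comes to 8.0 kcal/mol. Against the starting level, going from B3LYP-D3(BJ)/def2-SVP to ωB97M-V/def2-TZVP//B3LYP-D3(BJ)/def2-SVP, in electronic energy in the gas phase, raises the barrier, counted from the separated molecules, by 3.2 kcal/mol. For the whole step this gives a reaction energy of -39.9 kcal/mol in electronic energy between the separate, relaxed molecules of the two sides at ωB97M-V/def2-TZVP//B3LYP-D3(BJ)/def2-SVP in the gas phase.

And the third level? The computed result is a barrier in electronic energy above the separated molecules at ωB97X-D/def2-TZVP//B3LYP-D3(BJ)/def2-SVP in the gas phase that comes to 10.5 kcal/mol. The step as a whole comes with a reaction energy of -33.9 kcal/mol in electronic energy between the separate, relaxed molecules of the two sides at ωB97X-D/def2-TZVP//B3LYP-D3(BJ)/def2-SVP in the gas phase. As for the shift, going from B3LYP-D3(BJ)/def2-SVP to ωB97X-D/def2-TZVP//B3LYP-D3(BJ)/def2-SVP, in electronic energy in the gas phase, raises the barrier, counted from the separated molecules, by 5.7 kcal/mol.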